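`C[C:3]1(C)[C:8](=O)[CH:4]=[C:1]1Cl`

Which bonds have to be made and broken among C1, C3, C4 and C8 in `C[C:3]1(C)[C:8](=O)[CH:4]=[C:1]1Cl>>C[C:3](C)=[C:1](Cl)[CH:4]=[C:8]=O`?

The step drawn here, read from left to right, is an electrocyclic ring opening of a cyclobutenone to a vinylketene.

What does the reactant look like at these atoms? It is a ring of four carbon atoms. Going round the ring, C3 is joined to C8, C8 to C4, C4 to C1, and C1 back to C3. C8 is the carbonyl carbon and carries a double bond to oxygen. C3 carries two methyl groups and no hydrogen. C4 carries one hydrogen and shares the double bond of the ring with C1. C1 carries the chlorine atom.

Which bond is lost? C8-C3 breaks. This is the single bond between the carbonyl carbon and the carbon with the two methyl groups. No bond forms between atoms that were apart in the reactant, so the four carbon atoms remain linked as a chain, running from C3 through C1 and C4 to C8.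

Which bonds change their order along that chain? C8-C4 rises to a double bond. C1-C3 rises to a double bond. C4-C1 drops to a single bond. The product therefore has no ring, and its two carbon-carbon double bonds are separated by the single bond between C4 and C1. C8 now bears two double bonds, one to C4 and one to oxygen, and no third neighbour.

What stays in place? The two methyl groups remain on C3, the chlorine atom on C1, and the hydrogen on C4. None of the bonds to these groups appears among the changes.

Counted from the minimum at the reactant end of the path; in this class one molecule passes through the saddle point; all at B3LYP-D3(BJ)/def2-SVP in the gas phase, the geometries and harmonic frequencies too. Vibrations keep half a quantum each even at absolute zero: the zero-point energy; its change on the way to the saddle point goes into the barrier. The barrier goes from 25.5 kcal/mol in electronic energy to 23.9 kcal/mol with zero-point energy: by -1.6 kcal/mol. In the 96 reactions counted for this class the median correction is -1.6 kcal/mol, four in five from -1.8 kcal/mol to -1.4 kcal/mol. For a further reaction of the class: its electronic barrier less 1.6 kcal/mol, margin 0.2 kcal/mol: enough in at least four of five counted reactions. Here: 25.5 kcal/mol less 1.6 kcal/mol leaves 23.9 kcal/mol, against 23.9 kcal/mol computed: 0.0 kcal/mol apart, inside the margin.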